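Student: What does this molecule turn into, bond by bond, and what margin should I keep on the barrier of a step like it?

Tutor: Take the groups around the reacting atoms in the drawing: `CC(=O)[N:1]=[S@:3](c1ccccc1)[CH2:6][C:2](C(F)F)=[CH2:8]>>CC(=O)[N:1]([CH2:8][C:2](C(F)F)=[CH2:6])[S:3]c1ccccc1`. The step drawn here, read from left to right, is a [2,3] rearrangement of an allyl sulfilimine to an N-allyl sulfenamide. In the reactant, S3 carries three groups: a phenyl ring, the methylene carbon C6, and N1, to which it is drawn with a double bond. S3 is also drawn with a defined configuration. N1 bears an acetyl group through its carbonyl carbon and has no hydrogen. C6 is joined to C2, and C2 holds a difluoromethyl group and a double bond to C8, a terminal methylene carbon with two hydrogens. The reacting atoms run as a chain from N1 through S3, C6 and C2 to C8, and the two ends of that chain are the atoms that join. The new bond C8-N1 forms, and C6-S3 breaks. C2-C6 rises to a double bond, and C8-C2 drops to a single bond. The nitrogen-sulfur bond, drawn double on the left, is drawn single on the right. In the product, N1 carries the acetyl group, S3 and the methylene carbon C8, and S3 has two neighbours, N1 and the phenyl ring. C6 is the new terminal methylene carbon.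

The structures are the gas-phase ones throughout, and a solvent model is laid on them in single-point calculations; every barrier here is an electronic energy at B3LYP-D3(BJ)/def2-SVP; every barrier is taken from the reactant at its lowest located minimum. In a conductor-like polarizable continuum model of acetonitrile this step's barrier is 11.6 kcal/mol; in the SMD (solvation model based on density) continuum model of acetonitrile it is 10.9 kcal/mol: the change of model shifts the barrier by -0.7 kcal/mol. Among the steps counted for the class, 70 in all, the median of the shifts is -0.7 kcal/mol, and -0.8 kcal/mol to -0.4 kcal/mol is the span of eight in ten; this step, itself counted, lies within that span. When a further step of the class is taken up, the barrier in the conductor-like model of acetonitrile less 0.7 kcal/mol serves as the estimate of the one in the SMD model of acetonitrile; that estimate has a margin of 0.3 kcal/mol, the farthest that the span runs from its median; no error of a continuum model is in that margin, only the spread of the shift. For the step at hand, 11.6 kcal/mol less 0.7 kcal/mol gives 10.9 kcal/mol, the very value computed in the SMD model of acetonitrile, to the tenth; had nothing been taken off, 0.7 kcal/mol would lie between the two.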